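The diene `[CH2:1]=[CH:4]/[CH:3]=[CH:9]/C` carries a methyl group on C9 and ends at C1 in an unsubstituted methylene group. In the partner `C=C[CH:8]=[O:7]` the carbonyl carbon C8 bears a vinyl group and is doubly bonded to O7. The labelled reaction is `C/[CH:9]=[CH:3]/[CH:4]=[CH2:1].C=C[CH:8]=[O:7]>>C=C[C@H:8]1[CH2:1][CH:4]=[CH:3][C@H:9](C)[O:7]1`. Two bonds form, C1-C8 and C9-O7. C1-C4 drops to a single bond, C3-C9 drops to a single bond, C8-O7 drops to a single bond, and C4-C3 rises to a double bond. The product `C=C[C@H:8]1[CH2:1][CH:4]=[CH:3][C@H:9](C)[O:7]1` is a ring of five carbon atoms and one oxygen atom, with the vinyl group on C8 and the methyl group on C9. At the transition state the reacting atoms form a ring of six atoms, and the arrangement is exo.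

The forecaster reasoned that the vinyl group spreads the electron deficiency of the carbonyl group, so that the carbon-oxygen double bond should be a weaker reaction partner than that of a simple aldehyde. The barrier was therefore expected to lie on the high side for an unassisted cycloaddition of this kind. The forecaster thought that the methyl group would add some electron density to the diene and help the reaction. For the reaction energy, the forecaster argued that trading two pi bonds for two sigma bonds should release energy. It reasoned that the release should stay below that of an all-carbon case, because the carbon-oxygen pi bond was thought to be strong and both partners would give up their conjugation.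

A convention comes before any energy: barriers are counted from the separated molecules; unless something else is named they are given in electronic energy, in the gas phase, at ωB97M-V/def2-TZVP//B3LYP-D3(BJ)/def2-SVP. For the exo saddle point the calculation gives a barrier in electronic energy above the separated molecules at ωB97M-V/def2-TZVP//B3LYP-D3(BJ)/def2-SVP in the gas phase that comes to 25.1 kcal/mol. As to this height, the blind forecast of 24.0 kcal/mol for the barrier in electronic energy above the separated molecules at ωB97M-V/def2-TZVP//B3LYP-D3(BJ)/def2-SVP in the gas phase was 1.1 kcal/mol too low, which counts as a hit. The ring closure comes with a reaction energy in electronic energy between the separate, relaxed molecules of the two sides at ωB97M-V/def2-TZVP//B3LYP-D3(BJ)/def2-SVP in the gas phase that comes to -24.4 kcal/mol. The blind forecast of -22.0 kcal/mol for the reaction energy in electronic energy between the separate, relaxed molecules of the two sides at ωB97M-V/def2-TZVP//B3LYP-D3(BJ)/def2-SVP in the gas phase was 2.4 kcal/mol too high.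

The same saddle point takes another number once the starting point of the count is moved. The two partners form a complex, and from there the climb is a barrier in electronic energy above the complex of the two partners at ωB97M-V/def2-TZVP//B3LYP-D3(BJ)/def2-SVP in the gas phase that comes to 26.0 kcal/mol. With the geometry's own method, counted from the complex of the two partners the barrier in electronic energy at B3LYP-D3(BJ)/def2-SVP in the gas phase is 2.3 kcal/mol higher than counted from the separated molecules. One caution: in a basis of this size each partner borrows the other's basis functions once the two are close, which lowers the complex and the transition state by a few kcal/mol against the separated molecules (basis-set superposition).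

The level of theory is the next setting: keeping the structures of the saddle point and of the minima on both sides as B3LYP-D3(BJ)/def2-SVP gave them, the barrier in electronic energy above the separated molecules in the gas phase is 20.5 kcal/mol at B3LYP-D3(BJ)/def2-SVP, 23.7 kcal/mol at B3LYP-D3(BJ)/def2-TZVP, 23.7 kcal/mol at M06-2X/6-311+G(d,p), 20.5 kcal/mol at PBE0-D3(BJ)/def2-TZVP and 25.1 kcal/mol at ωB97M-V/def2-TZVP. Read as shifts, set against B3LYP-D3(BJ)/def2-SVP, B3LYP-D3(BJ)/def2-TZVP//B3LYP-D3(BJ)/def2-SVP raises the barrier, counted from the separated molecules, by 3.3 kcal/mol, both in electronic energy in the gas phase, and set against B3LYP-D3(BJ)/def2-SVP, M06-2X/6-311+G(d,p)//B3LYP-D3(BJ)/def2-SVP raises the barrier, counted from the separated molecules, by 3.3 kcal/mol, both in electronic energy in the gas phase. For the third functional, set against B3LYP-D3(BJ)/def2-SVP, PBE0-D3(BJ)/def2-TZVP//B3LYP-D3(BJ)/def2-SVP moves the barrier, counted from the separated molecules, by 0.0 kcal/mol, which counts as about the same, both in electronic energy in the gas phase.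

The medium closes the survey. On the polar side, going from the gas phase to a conductor-like polarizable continuum model of acetonitrile at B3LYP-D3(BJ)/def2-SVP, in electronic energy, raises the barrier, counted from the separated molecules, by 1.6 kcal/mol. With the other model of the same solvent, going from the gas phase to the SMD (solvation model based on density) continuum model of acetonitrile at B3LYP-D3(BJ)/def2-SVP, in electronic energy, raises the barrier, counted from the separated molecules, by 1.3 kcal/mol. For the remaining solvent, going from the gas phase to a conductor-like polarizable continuum model of toluene at B3LYP-D3(BJ)/def2-SVP, in electronic energy, moves the barrier, counted from the separated molecules, by 0.8 kcal/mol, which counts as about the same.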